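`O=[C:3]=[CH:7]F.Fc1cc(F)cc([CH:5]=[O:1])c1>>O=[C:3]1[C@H:7](F)[C@H:5](c2cc(F)cc(F)c2)[O:1]1`

`O=[C:3]=[CH:7]Cl.Fc1cc(F)cc([CH:5]=[O:1])c1>>O=[C:3]1[C@@H:7](Cl)[C@@H:5](c2cc(F)cc(F)c2)[O:1]1`

One class holds both reactions shown: taken from left to right as drawn, either one is a [2+2] cycloaddition of a ketene with a carbonyl compound to a beta-lactone.

The single change between the two structures is the halogen on C7: the fluoro member carries fluorine there, the chloro member chlorine. The left-hand side of each reaction holds two molecules. One is a ketene, in which C3 is doubly bonded to C7 and to an oxygen atom, and C7 bears the halogen and a hydrogen. The other is an aromatic aldehyde, with C5 doubly bonded to O1 and attached to a phenyl ring that has fluorine atoms at both meta positions. The right-hand side holds one molecule, in which O1, C3, C7 and C5 form a four-membered ring. In both reactions, two bonds are new on the right-hand side: C7-C5 forms, and C3-O1 forms. No connection between atoms is gone. C7-C3 drops to a single bond. C5-O1 drops to a single bond. The changed halogen stands directly on an atom whose bonds change, on each side of the reaction. On the left-hand side, its carbon C7 is the end of the ketene. On the right-hand side, C7 is a ring atom bonded to C3 and C5.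

A reaction energy is, for both members, the difference between the separate, relaxed molecules of the two sides, left-hand side subtracted from right-hand side; the same structures, those optimised in the gas phase, are used in both media; only the medium changes; the reaction energies stay electronic and at B3LYP-D3(BJ)/def2-SVP; reaction energies are ranked with their signs, the more negative being the lower, and not ranked at 1.0 kcal/mol or less apart.

The reaction energies in the gas phase are -39.9 kcal/mol (the fluoro member) and -33.3 kcal/mol (the chloro member); the two differ by 6.6 kcal/mol, with the fluoro member the lower.

The fluoro member has a reaction energy of -40.7 kcal/mol in a conductor-like polarizable continuum model of acetonitrile, the chloro member one of -34.3 kcal/mol: the fluoro member is lower in reaction energy by 6.4 kcal/mol.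

Run the chloro member's reaction forwards and the fluoro member's backwards, on paper: the energy of that exchange is the chloro member's reaction energy less the fluoro member's.

As the medium changes, the fluoro member's reaction energy shifts by -0.8 kcal/mol, the chloro member's by -1.0 kcal/mol; the difference between the two changes by 0.2 kcal/mol, from +6.6 kcal/mol to +6.4 kcal/mol.

For this class the count runs over 461 pairs, which draw on 357 reactions: this change of medium shifts a reaction energy by 0.5 kcal/mol and the difference within a pair by 0.3 kcal/mol, median sizes; in eight pairs out of ten the difference changes by at most 0.8 kcal/mol; ranking is possible in the gas phase for 393 pairs: in the conductor-like model of acetonitrile the ranking comes out the same in 383, opposite in none, too close to call in 10; this pair is part of that count.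

For a pair of the class that was not counted, take the difference in the conductor-like model of acetonitrile to be its value in the gas phase: within 0.8 kcal/mol of that value eight times out of ten; in 383 of the 393 ranked pairs the lower member stays the same; single reaction energies are shifted more, but less than twice as much: 0.5 kcal/mol against 0.3 kcal/mol in the median; the accuracy of the continuum model is not what these counts test.

This pair's own difference changes by 0.2 kcal/mol between the two settings, within the rule's 0.8 kcal/mol; and the fluoro member keeps the lower reaction energy from the gas phase to the conductor-like model of acetonitrile.

How often such an estimate holds was counted on some computed cases of the class; for further cases it may hold less often.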